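`C[C:8]1(C)[S:9][CH:7]=[CH:6][CH:4]=[C:3]1c1ccc([N+](=O)[O-])cc1`

The saturated ring carbon C8 of `C[C:8]1(C)[S:9][CH:7]=[CH:6][CH:4]=[C:3]1c1ccc([N+](=O)[O-])cc1` carries two methyl groups and is bonded to S9, and its neighbour C3 carries a para-nitrophenyl group. The step under study is `C[C:8]1(C)[S:9][CH:7]=[CH:6][CH:4]=[C:3]1c1ccc([N+](=O)[O-])cc1>>C[C:8](C)=[C:3](c1ccc([N+](=O)[O-])cc1)/[CH:4]=[CH:6]\[CH:7]=[S:9]`. The step drawn here, read from left to right, is a six-electron ring opening of a 2H-thiopyran, in which the bond from sulfur to the saturated ring carbon breaks, to an open-chain thiocarbonyl compound with a cis middle double bond. As drawn, S9-C8 breaks. C8-C3, C4-C6 and S9-C7 each rise to a double bond, and C3-C4 and C6-C7 each drop to a single bond.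

The forecaster reasoned that the methyl groups would stabilise the product on a fully substituted alkene carbon. Conjugation of the aryl group and its nitro group should stabilise the open form as well. The forecaster judged the new carbon-sulfur pi bond at C7 to be weak, and it concluded that the closed ring should remain the more stable species. The opening was therefore expected to be uphill. The forecaster thought that the sulfur lone pairs and the conjugated diene would assist the electron reorganisation. It also reasoned that the S9-C8 bond would be largely broken at the transition state. With an uphill product, the barrier should sit well above the reaction energy.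

Energies are given in electronic energy at ωB97M-V/def2-TZVP//B3LYP-D3(BJ)/def2-SVP in the gas phase, unless something else is named, and a barrier is counted from the reactant at its lowest located minimum. The calculation finds a 31.6 kcal/mol barrier in electronic energy above the reactant at its lowest located minimum at ωB97M-V/def2-TZVP//B3LYP-D3(BJ)/def2-SVP in the gas phase. The blind forecast of 27.0 kcal/mol for the barrier in electronic energy above the reactant at its lowest located minimum at ωB97M-V/def2-TZVP//B3LYP-D3(BJ)/def2-SVP in the gas phase lies 4.6 kcal/mol under the calculated value.

The same saddle point can be quoted in other kinds of energy. The zero-point correction comes first and leaves a 30.0 kcal/mol barrier in electronic energy with zero-point energy above the reactant at its lowest located minimum at ωB97M-V/def2-TZVP//B3LYP-D3(BJ)/def2-SVP in the gas phase. Enthalpy comes next, with a 30.2 kcal/mol barrier in enthalpy above the reactant at its lowest located minimum at ωB97M-V/def2-TZVP//B3LYP-D3(BJ)/def2-SVP in the gas phase. The harmonic treatment of free energy gives a 29.1 kcal/mol barrier in free energy (harmonic, 1 atm) above the reactant at its lowest located minimum at ωB97M-V/def2-TZVP//B3LYP-D3(BJ)/def2-SVP in the gas phase.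

The treatment of low modes after Grimme gives each vibration an entropy between that of a harmonic oscillator and that of a free rotor, closer to the rotor the softer the vibration, while zero-point energy and enthalpy stay harmonic. With that treatment the saddle point stands at a 29.4 kcal/mol barrier in free energy (low modes after Grimme, 1 atm) above the reactant at its lowest located minimum at ωB97M-V/def2-TZVP//B3LYP-D3(BJ)/def2-SVP in the gas phase. The standard state is the remaining choice: the harmonic route gives a 29.1 kcal/mol barrier in free energy (harmonic, 1 M) above the reactant at its lowest located minimum at ωB97M-V/def2-TZVP//B3LYP-D3(BJ)/def2-SVP in the gas phase, and the Grimme route gives a 29.4 kcal/mol barrier in free energy (low modes after Grimme, 1 M) above the reactant at its lowest located minimum at ωB97M-V/def2-TZVP//B3LYP-D3(BJ)/def2-SVP in the gas phase.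

The starting point of the count can be chosen as well. The minimum at the reactant end of the path is a starting point of its own, and from it the saddle point stands at a 31.6 kcal/mol barrier in electronic energy above the minimum at the reactant end of the path at ωB97M-V/def2-TZVP//B3LYP-D3(BJ)/def2-SVP in the gas phase.

Now the destination of the step. The path has a reaction energy of 23.5 kcal/mol in electronic energy between the minima at the two ends of the path at ωB97M-V/def2-TZVP//B3LYP-D3(BJ)/def2-SVP in the gas phase. The same path shows a reaction energy of 18.2 kcal/mol in electronic energy between the minima at the two ends of the path at B3LYP-D3(BJ)/def2-SVP in the gas phase. The two sides have a reaction energy of 19.2 kcal/mol in electronic energy between the separate, relaxed molecules of the two sides at ωB97M-V/def2-TZVP//B3LYP-D3(BJ)/def2-SVP in the gas phase. The blind forecast of 12.0 kcal/mol for the reaction energy in electronic energy between the separate, relaxed molecules of the two sides at ωB97M-V/def2-TZVP//B3LYP-D3(BJ)/def2-SVP in the gas phase lies 7.2 kcal/mol under the calculated value.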